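`[H]/N=[CH:9]/[C:2](O)=[C:4](/N)O`

The bond to be made is C4-H9 and the bond to be broken is C9-H9, in the reaction `[H]/N=[CH:9]/[C:2](O)=[C:4](/N)O>>N=[C:9]=[C:2](O)[CH:4](N)O`. What changes in this step is this: a carbon-hydrogen bond forms, a carbon-hydrogen bond breaks, a carbon-carbon single bond becomes a double bond and a carbon-carbon double bond becomes a single bond; the class of this step holds steps that start from one molecule, taken from a public data set and computed anew, that share one pattern of such changes with it. For the class it counts which bonds change and which of them share an atom, nothing else in the molecule; no member has more than 8 non-hydrogen atoms.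

What is the reactant? It is an open chain of three carbons, C9, C2 and C4. C9 is an imine carbon: it carries H9, a double bond to a nitrogen that bears one hydrogen, and a single bond to C2. C2 carries a hydroxyl group and stands in a double bond to C4. C4 carries a hydroxyl group and an amino group, and no hydrogen.

Where does H9 go? It leaves C9, the carbon at one end of the chain, and lands on C4, the carbon at the other end, across C2. At the saddle point the reacting atoms C9, C2, C4 and H9 form a ring of four atoms.

What is new in the product? C2-C9 rises to a double bond and C4-C2 drops to a single bond. The product is a ketenimine: C9 now stands between two double bonds with H9 gone, and C4 is a saturated carbon bearing the former H9, a hydroxyl group and an amino group.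

Geometries from B3LYP-D3(BJ)/def2-SVP; on them electronic energies in the gas phase, barriers from the minimum at the reactant end of the path.

From B3LYP-D3(BJ)/def2-SVP to ωB97M-V/def2-TZVP this step's barrier goes from 79.2 kcal/mol to 81.2 kcal/mol: by +2.0 kcal/mol. That move has a median of +2.6 kcal/mol in its class (194 steps computed alike) and runs from +1.6 kcal/mol to +4.5 kcal/mol in eight of ten: this step lies inside that span. For a next step computed alike expect the barrier at ωB97M-V/def2-TZVP within 1.9 kcal/mol of its barrier at B3LYP-D3(BJ)/def2-SVP plus the class's median: of the steps counted, eight of ten or more bear that out. Left as it stands, this step's 79.2 kcal/mol at B3LYP-D3(BJ)/def2-SVP lies 2.0 kcal/mol from its barrier at ωB97M-V/def2-TZVP; the class's median added gives a sum of 81.8 kcal/mol, 0.6 kcal/mol away: within the allowance. This step is itself among the 194 steps counted.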